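Notes on this step, starting from the drawing: `Fc1c(F)c(F)c([C:2]#[N+:8][S-:9])c(F)c1F.C[C:7]#[C:4]C=O>>C[c:7]1[s:9][n:8][c:2](-c2c(F)c(F)c(F)c(F)c2F)[c:4]1C=O`. C2 carries the pentafluorophenyl ring and is triply bonded to N8, and N8 carries S9. As drawn, N8 has a formal plus charge and S9 a formal minus charge. In the other molecule, C4 carries the aldehyde group and C7 carries the methyl group, and a triple bond joins these two carbons. Partner A is `Fc1c(F)c(F)c([C:2]#[N+:8][S-:9])c(F)c1F`, which bears C2, N8 and S9, and partner B is `C[C:7]#[C:4]C=O`, which bears C4 and C7. The step drawn here, read from left to right, is a 1,3-dipolar cycloaddition of a nitrile sulfide to an alkyne.

Two new bonds have to form. C2-C4 joins the carbon bearing the fluorinated ring to the carbon bearing the aldehyde group, and S9-C7 joins sulfur to the carbon bearing the methyl group. The product has a five-membered ring.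

What would one predict from the structures alone? The forecaster reasoned that a nitrile sulfide should add readily, even to a modest partner. It expected the conjugated aldehyde group to activate the alkyne further, and it concluded that the climb from the complex should be low. The forecaster argued that sulfur should carry the nucleophilic character of the dipole. C7 was thought to be the electrophilic position of the alkyne, and the forecaster expected S9-C7 to carry the charge transfer. C4 was thought to be the less electrophilic end, and the forecaster expected C2-C4 to trail in bond order. The forecaster assumed that a carbon-sulfur bond should be intrinsically longer than a carbon-carbon bond, and it expected S9-C7 to be the longer contact at the transition state.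

On to the transition state. The computed geometry has C2-C4 at 2.38 Å and S9-C7 at 2.55 Å at the transition state. For C2-C4, the forecast of 2.30 Å for C2-C4 is 0.08 Å shorter than the calculated value and counts as a hit. The forecast of 2.40 Å for S9-C7 is 0.15 Å shorter than the calculated value and counts as a hit.

How far has each bond come? For that question, by bond order is meant the Wiberg bond order in the IAO basis, by charge the IAO charge, at B3LYP-D3(BJ)/def2-SVP. The optimised structure has C2-C4 with a bond order of 0.19 at the transition state and S9-C7 with a bond order of 0.30. C2-C4 has covered 16% of the way to its product bond order, and S9-C7 has covered 24% of the way to its product bond order. The blind forecast that S9-C7 would be further along than C2-C4 at the transition state has the numbers leaning in its favour: they put S9-C7 ahead, though not by enough on every measure for a firm call. And the two triple bonds of the drawing? In the calculation they stand as C2-N8 with a bond order of 2.19 at the transition state and C4-C7 with a bond order of 2.42. On average the two forming bonds stand at 20% of their change in bond order. The path has a single stage, and the transition state is early.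

Which way does charge flow at this point? Partner A has given up 0.13 e of charge at the transition state, and partner B has taken up 0.13 e of charge at the transition state. The frontier orbitals are worth a note here too: the gap from the HOMO of partner B to the LUMO of partner A at B3LYP-D3(BJ)/def2-SVP, 4.8 eV, is larger than the gap from the HOMO of partner A to the LUMO of partner B at B3LYP-D3(BJ)/def2-SVP, 4.5 eV.

Now the energies. Energies are given in enthalpy at ωB97M-V/def2-TZVP//B3LYP-D3(BJ)/def2-SVP in the gas phase, unless something else is named, and a barrier is counted from the complex of the two partners. How high is the step? The calculation puts the climb at a barrier of 15.3 kcal/mol in enthalpy above the complex of the two partners at ωB97M-V/def2-TZVP//B3LYP-D3(BJ)/def2-SVP in the gas phase. The blind forecast of 11.0 kcal/mol for the barrier in enthalpy above the complex of the two partners at ωB97M-V/def2-TZVP//B3LYP-D3(BJ)/def2-SVP in the gas phase lies 4.3 kcal/mol under the calculated value.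

What does it take to bend the two partners into shape? The 13.1 kcal/mol of electronic energy to distort partner A, the 11.1 kcal/mol of electronic energy to distort partner B and the electronic interaction energy of -21.3 kcal/mol between them add up to the barrier of 2.9 kcal/mol in electronic energy above the separated molecules at B3LYP-D3(BJ)/def2-SVP in the gas phase.

Where does the step end? Past the saddle point comes a reaction energy of -78.9 kcal/mol in enthalpy between the minima at the two ends of the path at ωB97M-V/def2-TZVP//B3LYP-D3(BJ)/def2-SVP in the gas phase.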